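The bonds to be made and broken in `FC(F)(F)c1cccc(/[CH:4]=[CH:5]\[CH2:6][N:2]=[N+:9]=[N-:1])c1>>FC(F)(F)c1cccc([C@H:4]([N:1]=[N+:9]=[N-:2])[CH:5]=[CH2:6])c1` are N1-C4, which forms, and N2-C6, which breaks. As drawn, from left to right, this step is a [3,3]-sigmatropic shift of an allylic azide (Winstein rearrangement). The reactant carries a three-carbon chain on a benzene ring, and a trifluoromethyl group stands meta to that chain. Along the chain, C4 is bonded to the ring and bears one hydrogen, C5 bears one hydrogen, and C6 is a methylene carbon that carries the azide group. The double bond between C4 and C5 is drawn cis, with the ring and C6 on the same side of it. The azide group is a line of three nitrogens: N2 is bonded to C6, N9 in the middle carries the formal positive charge, and N1 at the outer end carries the formal negative charge. N1 and C4 stand at the two ends of the atom sequence N1, N9, N2, C6, C5, C4. In the product, N1-C4 is the new bond, C5-C4 drops to a single bond, and C6-C5 rises to a double bond. C4 is now a stereocentre bearing hydrogen, the benzene ring, N1 and a vinyl group, C6 is a terminal methylene carbon, and N2 is the outer nitrogen with the formal negative charge. Both barriers are electronic energies in the gas phase, counted from the reactant at its lowest located minimum, on geometries from B3LYP-D3(BJ)/def2-SVP. At B3LYP/def2-SVP this step's barrier is 29.4 kcal/mol, at B3LYP-D3(BJ)/def2-SVP 26.4 kcal/mol: a move by -3.0 kcal/mol. The 141 steps of its class computed alike show -2.5 kcal/mol in the median for that change, eight of ten between -3.1 kcal/mol and -1.7 kcal/mol: this step lies inside that span. Take what B3LYP/def2-SVP gives for the barrier of a next step computed alike, add the class's median, and the result estimates the B3LYP-D3(BJ)/def2-SVP barrier within an allowance of 0.8 kcal/mol: the sum lay that near in eight of ten or more of the steps counted. With no median added, this step's two barriers, 29.4 kcal/mol and 26.4 kcal/mol, are 3.0 kcal/mol apart; the class's median added gives a sum of 26.9 kcal/mol, 0.5 kcal/mol away: within the allowance. This step is itself among the 141 steps counted.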